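Student: When the enol `C/C=C\O` meets the imine `C=N`, which bonds change, and what does the saddle point look like?

Tutor: Read the drawn structures before anything else. With labels, the enol is `C/[CH:6]=[CH:5]\[OH:2]` and the imine is `[NH:8]=[CH2:1]`. In the enol, C6 carries a methyl group and is doubly bonded to C5, and C5 bears the hydroxyl oxygen O2 with its hydrogen H2. In the imine, N8 carries one hydrogen and is doubly bonded to the methylene carbon C1. The product is one molecule, `C[CH:6]([NH:8][CH3:1])[CH:5]=[O:2]`. Comparing the two sides, C6-N8 forms and C1-H2 forms, while O2-H2 breaks. Around them, C5-O2 rises to a double bond, C6-C5 drops to a single bond, and C1-N8 drops to a single bond. At the transition state the reacting atoms form a ring of six atoms: C1, N8, C6, C5, O2 and H2.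

That leaves questions the drawing cannot answer. Where does H2 sit between O2 and C1? How close have C6 and N8 come? How high is the barrier?

The RGD1 data set gives the saddle point and the energies: electronic energies at B3LYP-D3/TZVP in the gas phase, each side as the set optimised it, each molecule on its own. Ours, on the set's geometries, are the bond orders (Wiberg, IAO basis) and the IAO charges, at B3LYP-D3(BJ)/def2-SVP. The set assigned the saddle point to this reaction with a trained classifier, and it reports no path followed from it at a DFT level.

The optimised saddle point has 1.31 Å for C1-H2 and 2.25 Å for C6-N8 and 1.29 Å for O2-H2 at the transition state. For the hydrogen, ask how its two bonds compare: O2-H2 and C1-H2 are about equally far along at the transition state. In shares of bond order, O2-H2 has made 55% of its change in bond order at the transition state, and C1-H2 has made 52% of its change in bond order. For the bond between the two heavy atoms, C6-N8 has made 38% of its change in bond order. Does the saddle point look like one side or the other? Across these bonds, on average the three forming and breaking bonds stand at 48% of their change in bond order, and the saddle point is central.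

Now the energies. The calculation finds a barrier above the separate reactants that comes to 34.3 kcal/mol. Setting the two sides against each other yields a reaction energy of -23.7 kcal/mol. For the way back there is a reverse barrier of 58.0 kcal/mol above the product.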